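Where between reactant and product does the transition state of this step lie?

The step as drawn: `C1CC[CH2:8][C@@:3](C2OCCO2)([N+:7](=[O:4])[O-:2])C1>>[O:4]=[N:7][OH:2].C1CC[CH:8]=[C:3](C2OCCO2)C1`. The step drawn here, read from left to right, is a five-centre loss of nitrous acid from a nitroalkane.

Start with the structures. The reactant `[O:4]=[N+:7]([O-:2])[C:3]1(C2OCCO2)CCCC[CH2:8]1` is built on a six-membered carbon ring. One ring carbon, C3, carries the nitro group through N7, and it also carries the second ring, the one with two oxygens. C8 is the ring neighbour of C3, and H8 sits on C8. O2 is the nitro oxygen drawn with the negative charge; O4 is the one drawn double to N7.

The products are `[O:4]=[N:7][OH:2]` and `[CH:8]1=[C:3](C2OCCO2)CCCC1`. Reading across the arrow, H8-C8 and C3-N7 break, H8-O2 forms, and C8-C3 rises to a double bond. The second ring on C3 stays as drawn on both sides.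

Open questions for later me. Is there an intermediate on the way, or a single saddle point between the ends? How far have the three bonds come at that saddle point? Does one of the breaking bonds run further than the other? Where does charge go while N7 parts from C3? And how high is the climb?

As for the shape, the path runs in one stage.

Geometry next. The optimised reactant has an H8-C8 distance of 1.10 Å at the reactant end of the path and a C3-N7 distance of 1.54 Å. The saddle point shows H8-O2 at 1.31 Å and H8-C8 at 1.31 Å and C3-N7 at 2.30 Å at the transition state.

To put progress on a scale, one definition: by bond order is meant the Wiberg bond order in the IAO basis, by charge the IAO charge, at B3LYP-D3(BJ)/def2-SVP. What about the two bonds to H8? H8-C8 has covered 52% of the way to its product bond order at the transition state, and H8-O2 has covered 51% of the way to its product bond order; H8-C8 and H8-O2 are about equally far along at the transition state.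

Now the two breaking bonds side by side. At the transition state, C3-N7 is further along than H8-C8, and the bond order of C3-N7 at the transition state, 0.19, is smaller than that of H8-C8, 0.45. For the remaining heavy-atom links, the saddle point has C8-C3 with a bond order of 1.38 at the transition state, N7-O2 with a bond order of 1.35 and O4-N7 with a bond order of 1.66.

On charge, N7 has a charge of 0.54 e on N7 at the reactant end of the path, set against a charge of 0.27 e on N7 at the transition state. H8, the atom in transit, has a charge of 0.15 e on H8 at the reactant end of the path, set against a charge of 0.28 e on H8 at the transition state.

Back to the opening question. The three forming and breaking bonds have made 60% of their change in bond order on average, and the transition state is central.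

That leaves the energies. Unless something else is named, an energy here is an electronic energy at ωB97X-D/def2-TZVP on geometries from B3LYP-D3(BJ)/def2-SVP in the gas phase and a barrier is counted from the minimum at the reactant end of the path. The climb comes out as a 46.7 kcal/mol barrier above the minimum at the reactant end of the path, in electronic energy at ωB97X-D/def2-TZVP//B3LYP-D3(BJ)/def2-SVP in the gas phase. Where does the step end? The two products close it with a reaction energy of 10.6 kcal/mol between the minima at the two ends of the path, in electronic energy at ωB97X-D/def2-TZVP//B3LYP-D3(BJ)/def2-SVP in the gas phase.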